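`C/[C:4](C(=O)C(F)(F)F)=[S+:3]\[O-:7].CO[C:1]#[C:8]C`

Read off the drawing: C4 carries a methyl group and a carbonyl group that ends in a trifluoromethyl group, and it is double-bonded to S3, which bears a formal plus charge and holds O7, formally minus. On the other partner, C1 bears the methoxy group and C8 a methyl group, with a triple bond between them. The whole step as drawn: `C/[C:4](C(=O)C(F)(F)F)=[S+:3]\[O-:7].CO[C:1]#[C:8]C>>CO[C:1]1=[C:8](C)[O:7][S:3][C@:4]1(C)C(=O)C(F)(F)F`. As drawn, from left to right, this step is a 1,3-dipolar cycloaddition of a sulfine (a thiocarbonyl oxide) to an alkyne. This sulfine has two forms, and this step starts from the one with the larger group on carbon across from the oxygen; its barrier and reaction energy count from that form alone.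

Two bonds form, C4-C1 and O7-C8, and the product as drawn has a five-membered ring of C1, C8, O7, S3 and C4. C4-S3 drops to a single bond, and C1-C8 to a double bond.

How high is the saddle point between these two ends? In which kind of energy, and counted from where? What happens to the number as vibrations and the standard state come in?

A convention for everything that comes next: unless something else is named, barriers are counted from the separated molecules and given in electronic energy, in the gas phase, at ωB97M-V/def2-TZVP//B3LYP-D3(BJ)/def2-SVP. Start from the bare electronic energy, where the calculation finds a 23.2 kcal/mol barrier at ωB97M-V/def2-TZVP//B3LYP-D3(BJ)/def2-SVP in the gas phase, in electronic energy, above the separated molecules. With zero-point energy included, the step has a 24.1 kcal/mol barrier at ωB97M-V/def2-TZVP//B3LYP-D3(BJ)/def2-SVP in the gas phase, in electronic energy with zero-point energy, above the separated molecules.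

The enthalpy of activation is the heat content of the saddle point minus that of the starting molecules, at constant pressure and a chosen temperature. On that scale the step shows a 23.4 kcal/mol barrier at ωB97M-V/def2-TZVP//B3LYP-D3(BJ)/def2-SVP in the gas phase, in enthalpy, above the separated molecules.

Free energy comes next, harmonic treatment first, and the step then carries a 39.1 kcal/mol barrier at ωB97M-V/def2-TZVP//B3LYP-D3(BJ)/def2-SVP in the gas phase, in free energy (harmonic, 1 atm), above the separated molecules. The low modes get their own treatment in the next number, a 38.8 kcal/mol barrier at ωB97M-V/def2-TZVP//B3LYP-D3(BJ)/def2-SVP in the gas phase, in free energy (low modes after Grimme, 1 atm), above the separated molecules. The standard state is the last switch, and the calculation then has a 36.9 kcal/mol barrier at ωB97M-V/def2-TZVP//B3LYP-D3(BJ)/def2-SVP in the gas phase, in free energy (low modes after Grimme, 1 M), above the separated molecules.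

Where does the count start? Two partners offer two zeros: the separated molecules, or the complex that they form. For the gap between them, counted from the complex of the two partners the barrier in electronic energy at B3LYP-D3(BJ)/def2-SVP in the gas phase is 13.3 kcal/mol higher than counted from the separated molecules. The depth of the complex is no sharp number here: in a double-zeta basis close partners borrow each other's basis functions, and that lowers both the complex and the transition state by a few kcal/mol against the separated molecules.

Now back to the energies used for the barriers above, this time with the complex as zero. Here the step has a 31.6 kcal/mol barrier at ωB97M-V/def2-TZVP//B3LYP-D3(BJ)/def2-SVP in the gas phase, in electronic energy, above the complex of the two partners. The same saddle point shows a 33.1 kcal/mol barrier at ωB97M-V/def2-TZVP//B3LYP-D3(BJ)/def2-SVP in the gas phase, in free energy (low modes after Grimme, 1 atm), above the complex of the two partners.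

Where does the step lead? The geometry calculation shows a -50.5 kcal/mol reaction energy at B3LYP-D3(BJ)/def2-SVP in the gas phase, in electronic energy, between the minima at the two ends of the path. The single-point calculation gives a -47.5 kcal/mol reaction energy at ωB97M-V/def2-TZVP//B3LYP-D3(BJ)/def2-SVP in the gas phase, in electronic energy, between the minima at the two ends of the path.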